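`[CH2:1]=[CH:8][CH:9]=[CH2:7].FC(F)[CH:2]=[O:5]`

Let us begin with what stays the same in both reactions. The partner on the right of the board is `[O:5]=[CH:2]C(F)F`, with its difluoromethyl group on C2 and a double bond from C2 to O5. The left side holds a four-carbon chain with two double bonds, C1 at one end and C7 at the other. We write the reaction with the plain chain out in full: `[CH2:1]=[CH:8][CH:9]=[CH2:7].FC(F)[CH:2]=[O:5]>>FC(F)[C@@H:2]1[CH2:1][CH:8]=[CH:9][CH2:7][O:5]1`. Two bonds form, C1-C2 and C7-O5. C2-O5 drops to a single bond, C1-C8 and C9-C7 drop to single bonds, and C8-C9 rises to a double bond. The product `FC(F)[C@@H:2]1[CH2:1][CH:8]=[CH:9][CH2:7][O:5]1` has a ring of six atoms, with O5 in it and the difluoromethyl group on C2.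

Now the one change. In the second reaction the diene is `[CH2:1]=[CH:8]/[CH:9]=[CH:7]/C`, where a methyl group takes the place of a hydrogen on C7. The group sits directly on an atom that gains a bond, the new one to O5. C1, at the other end, carries two hydrogens in both reactions. We call these two the hydrogen member and the methyl member.

We have three questions on the board. What does a methyl group on C7 do to the barrier? What happens to C7-O5, the bond at that very atom? And what happens to C1-C2, at the other end of the diene?

Take the barrier. What follows is electronic energy at ωB97M-V/def2-TZVP on geometries from B3LYP-D3(BJ)/def2-SVP in the gas phase, with each barrier counted from the separated molecules, wherever nothing else is named. In the calculation, from the hydrogen member to the methyl member the barrier in electronic energy above the separated molecules at ωB97M-V/def2-TZVP//B3LYP-D3(BJ)/def2-SVP in the gas phase goes down by 3.6 kcal/mol, from 19.5 kcal/mol to 15.9 kcal/mol.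

Now we put the two transition states side by side, beginning at the atom we changed. C7-O5 at the transition state of the methyl member, 2.16 Å, is longer than that bond at the transition state of the hydrogen member, 2.10 Å. At the other end of the diene, our question is C1-C2. C1-C2 at the transition state of the methyl member, 1.99 Å, is shorter than that bond at the transition state of the hydrogen member, 2.03 Å.

We turn from lengths to bond orders. Bond orders are Wiberg bond orders in the IAO basis, at B3LYP-D3(BJ)/def2-SVP. How much of its change has each new bond made at that point? The two members are about the same in the share of its change in bond order that C1-C2 has made and the share of its change in bond order that C7-O5 has made, all at the transition state. Within the methyl member, which of the two has come further? C1-C2 is further along than C7-O5 at the transition state of the methyl member. And where on the path do these saddle points stand? The transition state is early in both members.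

Where does the step end? The reaction energy in electronic energy between the separate, relaxed molecules of the two sides at ωB97M-V/def2-TZVP//B3LYP-D3(BJ)/def2-SVP in the gas phase for the methyl member, -35.2 kcal/mol, is lower than that for the hydrogen member, -33.9 kcal/mol.

One last pair of barriers goes on the board: the barrier in electronic energy above the separated molecules at B3LYP-D3(BJ)/def2-SVP in the gas phase for the hydrogen member, 13.8 kcal/mol, is higher than that for the methyl member, 10.5 kcal/mol.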